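On seeing `Cc1cc(-n2cc([S@@:1]([CH2:3][CH:6]=[CH2:2])=[O:5])nc2C)cc2ccc(O)nc12>>Cc1cc(-n2cc([S:1][O:5][CH2:2][CH:6]=[CH2:3])nc2C)cc2c1nc(O)cc2` the forecaster thought of the sulfinyl group before anything else. This is a [2,3]-sigmatropic shift of an allyl sulfoxide. As drawn, S1 in the reactant carries the imidazole ring, O5 and the methylene carbon C3 of an allyl group, whose double bond joins C6 and C2. In the product, S1 is bonded to O5 and O5 to C2, while the double bond joins C6 and C3. C2-O5 forms and C3-S1 breaks. S1-O5 turns into a single bond, C2-C6 drops to a single bond, and C6-C3 rises to a double bond. The quinolinol part sits on a nitrogen of the imidazole ring and takes no part in these drawn changes.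

The forecaster reasoned that the polarised sulfur-oxygen bond would make O5 a good internal nucleophile. It judged the bond from sulfur to the allylic carbon to be weak and easy to break. It argued that no charge separation should build up beyond what the reactant holds, and that this should keep the barrier down. The imidazole ring was thought to have only a small effect next to a simple aryl group. The distant quinolinol part was expected to do nothing. For the transition state the forecaster expected C3-S1 to be strongly stretched, since sulfur bonds are long and loose. The forecaster pictured C2-O5 as beyond a normal single bond, in the diffuse geometry it assumed for pericyclic steps.

Turning to the calculation, gas-phase electronic energy is meant, counted from the minimum at the start of the path, where nothing else is named. The source of both energies and geometries is a neural network potential, OrbMol v2. The balance between the two sides comes to a 0.4 kcal/mol reaction energy between the two end minima. The climb to the saddle point comes out as a 25.2 kcal/mol barrier. The blind guess of 21.0 kcal/mol for the barrier ended up 4.2 kcal/mol too low. The barrier rests on one initial conformer.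

The bonds at the saddle point come next. GFN2-xTB gave the Wiberg bond orders. The saddle point has an S1-O5 bond order of 1.57 in the transition state, a C6-C3 bond order of 1.52 and a C2-C6 bond order of 1.42. For C3-S1 the same structure shows a C3-S1 bond order of 0.35. The optimised structures have C3-S1 of length 1.83 Å at the path's reactant end and C3-S1 measuring 2.44 Å at the transition state. The forecast of 2.35 Å for C3-S1 proved 0.09 Å too short.

C2-O5 remains. The saddle point carries a C2-O5 bond order of 0.37. The product has a C2-O5 separation of 1.44 Å at the end of the path, and the saddle point has C2-O5 of length 1.98 Å at the saddle. The guess of 2.05 Å for C2-O5 turned out 0.07 Å too long. The potential was built to copy ωB97M-V/def2-TZVPD. One shift fitted to DFT on steps of this kind lowered the energy of the saddle point by three tenths of a kcal/mol.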